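One group separates the two structures. The same ring carbon carries an ethyl group in both, and beside it a cyclopropyl group in `CC[C@@]1(C2CC2)CC(=O)O1` and a 4-fluorophenyl group in `CC[C@]1(c2ccc(F)cc2)CC(=O)O1`. Everything else is shared: a four-membered ring of three carbons and one oxygen, with a carbonyl group in it.

The labelled reaction of the cyclopropyl member is `CC[C@@:6]1(C2CC2)[CH2:1][C:9](=O)[O:2]1>>CC[C:6](C1CC1)=[CH2:1].O=[C:9]=[O:2]`, and the other member runs over the same atoms. C1-C9 breaks and C6-O2 breaks. C1-C6 rises to a double bond, which gives the alkene, and O2-C9 rises to a double bond, which gives carbon dioxide. The varied group stands directly on C6, an atom at which one bond breaks and another gains double-bond character.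

What does the exchange of this group do to the barrier? Unless something else is named, an energy here is an electronic energy at ωB97M-V/def2-TZVP on geometries from B3LYP-D3(BJ)/def2-SVP in the gas phase, and a barrier is counted from the reactant at its lowest located minimum. In the calculation, going from the cyclopropyl member to the 4-fluorophenyl member raises the barrier in electronic energy above the reactant at its lowest located minimum at ωB97M-V/def2-TZVP//B3LYP-D3(BJ)/def2-SVP in the gas phase by 2.1 kcal/mol, from 35.6 kcal/mol to 37.7 kcal/mol.

Now the transition state of each member, with the bonds taken one at a time. Charges are IAO charges and bond orders are Wiberg bond orders in the IAO basis, at B3LYP-D3(BJ)/def2-SVP. How long is C6-O2, the bond on the carbon that bears the group? The optimised structures have C6-O2 at 2.26 Å at the transition state of the cyclopropyl member and C6-O2 at 2.29 Å at the transition state of the 4-fluorophenyl member.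

C1-C9 is the other bond that breaks. What does the group do there, and at the remaining ring atoms? The two members are about the same in the C1-C9 distance, the charge on C1, the charge on O2 and the charge on C9, all at the transition state.

Which of the two breaking bonds has come further in each member? C6-O2 is further along than C1-C9 at the transition state of the cyclopropyl member, and C6-O2 is further along than C1-C9 at the transition state of the 4-fluorophenyl member.

Where does the saddle point stand on the way from the reactant to the products? The transition state is central in both members.

That leaves the atom that carries the group. What charge sits on C6 at the saddle point? The charge on C6 at the transition state of the cyclopropyl member, 0.26 e, is more positive than that at the transition state of the 4-fluorophenyl member, 0.23 e.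

Beyond the saddle point the ring is gone, and the two sides are an alkene with the varied group on C6 and a molecule of carbon dioxide. Where does the step end for each member? The reaction energy in electronic energy between the separate, relaxed molecules of the two sides at ωB97M-V/def2-TZVP//B3LYP-D3(BJ)/def2-SVP in the gas phase for the 4-fluorophenyl member, -6.1 kcal/mol, is lower than that for the cyclopropyl member, -3.9 kcal/mol.

What do the barriers look like at the level that produced the geometries? The barrier in electronic energy above the reactant at its lowest located minimum at B3LYP-D3(BJ)/def2-SVP in the gas phase for the cyclopropyl member, 31.4 kcal/mol, and that for the 4-fluorophenyl member, 31.1 kcal/mol, are about the same.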